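`C[C@@H:9]1[N:7]=[N:8][CH2:4][CH:3]=[C:5]1C1CC1>>C/[CH:9]=[C:5](\C1CC1)[CH:3]=[CH2:4].[N:7]#[N:8]`

`C[C@@H:9]1[N:7]=[N:8][CH2:4][CH:3]=[C:5]1Cl>>C/[CH:9]=[C:5](\Cl)[CH:3]=[CH2:4].[N:7]#[N:8]`

As drawn, from left to right, either reaction is a retro-Diels-Alder loss of dinitrogen from a 3,6-dihydropyridazine to a diene.

The cyclopropyl member and the chloro member share one six-membered ring, made of two adjacent doubly bonded nitrogen atoms, a methylene carbon, two doubly bonded carbons and a carbon that carries a methyl group and a hydrogen. In both drawings, N7 is bonded to C9, which bears the methyl group, and N8 is bonded to C4, the methylene carbon; C3 and C5 are the two alkene carbons, with C3 on C4 and C5 on C9. Both reactions break C9-N7 and C4-N8, and no bond forms between atoms that were unbonded. C9-C5 rises to a double bond, C3-C4 rises to a double bond, and C5-C3 drops to a single bond, while N8-N7 rises to a triple bond. The one group that differs stands on C5: a cyclopropyl ring in the cyclopropyl member, a chlorine atom in the chloro member. C5 itself loses no bond and gains none, and it sits directly next to C9, an atom that loses one. The products are dinitrogen, made of N7 and N8, and an open-chain diene running C9, C5, C3, C4, with the methyl group on C9 and the varied group on the inner carbon C5.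

The two barriers have the same kind of zero: the reactant at its lowest located minimum; all barriers here are electronic energies from one level, B3LYP-D3(BJ)/def2-SVP; both media use one set of geometries, optimised in the gas phase; a gap is called only where it is larger than 1.0 kcal/mol.

For the cyclopropyl member the barrier in the gas phase is 9.8 kcal/mol, for the chloro member it is 8.3 kcal/mol; the gap is 1.5 kcal/mol, and the lower barrier is the chloro member's.

The cyclopropyl member's barrier stands at 11.8 kcal/mol and the chloro member's at 9.9 kcal/mol in a conductor-like polarizable continuum model of acetonitrile; the chloro member's is the lower by 1.9 kcal/mol.

The barriers move by +2.0 kcal/mol for the cyclopropyl member and by +1.6 kcal/mol for the chloro member between the gas phase and the conductor-like model of acetonitrile: the gap (the chloro member's barrier less the cyclopropyl member's) goes from -1.5 kcal/mol to -1.9 kcal/mol and so moves by 0.4 kcal/mol.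

Over 315 counted pairs, made of 253 reactions of this class, 1.9 kcal/mol is the median size of a barrier's move and 0.4 kcal/mol that of a gap's; eight of ten gaps move by 0.8 kcal/mol or less; counted over the 144 pairs whose gap is called in the gas phase: the same order in the conductor-like model of acetonitrile in 124, the other order in 1, too close to call in 19; this pair is among those counted.

Turning to a further pair of the class, the gap in the gas phase stands for the gap in the conductor-like model of acetonitrile, give or take 0.8 kcal/mol in eight cases of ten; a barrier by itself moves by 1.9 kcal/mol in the median, at least twice as far as a gap (0.4 kcal/mol); how true the continuum model is lies outside these numbers.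

The gap of this pair moves by 0.4 kcal/mol, which lies within the 0.8 kcal/mol that covers eight cases of ten; the pair's order holds: the chloro member has the lower barrier in the gas phase and in the conductor-like model of acetonitrile.

How often such an estimate holds was counted on some computed cases of the class; for further cases it may hold less often.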